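`[CH3:1][OH:5].N#CC/[N:2]=[CH:6]/c1ccccc1>>[CH2:1]=[O:5].N#CC[NH:2][CH2:6]c1ccccc1`

`[CH3:1][OH:5].COC/[N:2]=[CH:6]/c1ccccc1>>[CH2:1]=[O:5].COC[NH:2][CH2:6]c1ccccc1`

Taken from left to right as drawn, the one reaction is an uncatalysed transfer of two hydrogens from an alcohol to an imine and so is the other.

One group separates the two structures: on N2 the cyanomethyl member carries a cyanomethyl group, and the methoxymethyl member carries a methoxymethyl group. The left-hand side of each reaction holds methanol and an imine whose C6 bears a phenyl ring and whose N2 bears the varied group. The right-hand side holds formaldehyde and a secondary amine, with N2 between the varied group and the benzyl carbon C6. For both members alike, H1-C6 forms and H5-N2 forms, while H1-C1 breaks and O5-H5 breaks. C6-N2 drops to a single bond, and C1-O5 rises to a double bond. The varied group stands directly on N2 on both sides, so it sits on an atom whose bonds change, and its methylene carbon has N2 between it and C6. The cyano group and the methoxy oxygen, the parts that differ, are attached to that methylene carbon, one atom further off from N2. C1 and O5 belong to a separate molecule on each side, with no bond to the varied group.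

A reaction energy is, for both members, the difference between the separate, relaxed molecules of the two sides, left-hand side subtracted from right-hand side; the four reaction energies are electronic energies, computed for the gas phase; reaction energies are ranked with their signs, the more negative being the lower, and not ranked at 1.0 kcal/mol or less apart; the four numbers rest on the structures optimised at B3LYP-D3(BJ)/def2-SVP.

For the reaction energy at B3LYP/def2-SVP the calculation returns 2.7 kcal/mol for the cyanomethyl member and 1.5 kcal/mol for the methoxymethyl member, so that the methoxymethyl member lies 1.2 kcal/mol lower.

The cyanomethyl member's reaction energy at B3LYP-D3(BJ)/def2-SVP amounts to 0.8 kcal/mol, the methoxymethyl member's to 0.4 kcal/mol; neither is named as the lower, since 0.4 kcal/mol is too close to call.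

The difference, the methoxymethyl member's reaction energy less the cyanomethyl member's, is itself a reaction energy: that of a formal exchange, the methoxymethyl member's reaction run forwards and the cyanomethyl member's run backwards.

The step from B3LYP/def2-SVP to B3LYP-D3(BJ)/def2-SVP changes the reaction energy of the cyanomethyl member by -1.9 kcal/mol and that of the methoxymethyl member by -1.1 kcal/mol; the difference was -1.2 kcal/mol and becomes -0.4 kcal/mol: a change of 0.8 kcal/mol.

For 166 pairs from 154 reactions of the class, a reaction energy shifts by 0.5 kcal/mol in the median, a difference by 0.2 kcal/mol (sizes only); eight in ten differences change by 0.6 kcal/mol at most; for the 115 pairs that can be ranked at B3LYP/def2-SVP, the ranking at B3LYP-D3(BJ)/def2-SVP is the same in 107, reversed in none and too close to call in 8; this pair is part of that count.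

For one more pair from the class, the difference at B3LYP/def2-SVP is kept as the estimate at B3LYP-D3(BJ)/def2-SVP, with 0.6 kcal/mol either way covering eight cases out of ten; of the 115 ranked pairs the ranking survives in 107; the 0.2 kcal/mol of a difference compares with 0.5 kcal/mol for a reaction energy on its own: at least double; the 0.6 kcal/mol reflects how the differences scatter, not how accurate either level is.

Held against that rule, this pair's difference changes by 0.8 kcal/mol, outside the rule's 0.6 kcal/mol; and a ranking is possible at B3LYP/def2-SVP (the methoxymethyl member lower) but not at B3LYP-D3(BJ)/def2-SVP.

How often such an estimate holds was counted on some computed cases of the class; for further cases it may hold less often.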